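What did the forecaster have in hand? Only the drawn molecules, the list of bonds that change, and the question. It had no energy, no length and no optimised geometry. The reaction as drawn is `[H]/N=[CH:5]/C.C[C:1](=O)[NH2:7]>>C[CH:1]=O.[H]/N=[C:5](/C)[NH2:7]`. To fix the names, partner A is `[H]/N=[CH:5]/C`, which bears H5 and C5, and partner B is `C[C:1]([NH2:7])=O`, which bears C1 and N7. Reading the drawing is free to anyone: C5-H5 breaks and C1-N7 breaks, while C1-H5 forms and N7-C5 forms. C1 carries a methyl group and the carbonyl oxygen on both sides of the arrow. C5 carries a methyl group and the imine nitrogen on both sides as well. The four reacting atoms make up a ring of four atoms at the transition state.

From this the forecaster reasoned that a double transfer through so small a ring should be costly. It thought that the overlap of orbitals in a four-centre array would be poor. It argued that the amino group would have to give up its stabilisation on C1 ahead of any like stabilisation on C5. The barrier was therefore expected to be high. The forecaster judged the exchange to be close to neutral in energy, since it thought that the bonds traded on the two sides would be of like kind. With that balance it expected a transition state in the middle of the path. The hydrogen was expected to bridge the two carbons roughly midway, with both partial bonds stretched beyond their normal lengths. It guessed that H5 might stay a shade closer to C5, since it thought C1 would be an unwilling acceptor until N7 had begun to leave.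

What has to be known to test this? To begin with, where H5 sits at the saddle point. At the start of the path the optimised structures show a C5-H5 distance of 1.11 Å at the reactant end of the path, and at the top the same bond appears as a C5-H5 distance of 1.36 Å at the transition state. On that length: the forecast of 1.33 Å for C5-H5 is 0.03 Å shorter than the calculated value and counts as a hit. The other side of the bridge is the bond to the carbonyl carbon, for which the saddle point has a C1-H5 distance of 1.50 Å, to be set beside a C1-H5 distance of 1.12 Å at the product end of the path. The blind forecast of 1.38 Å for C1-H5 at the transition state is 0.12 Å shorter than the calculated value and counts as a hit.

And the two bonds to nitrogen? The geometry at the top has an N7-C5 distance of 1.64 Å and a C1-N7 distance of 1.59 Å.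

Lengths alone do not say how far each bond has changed, and a second yardstick is needed. Its definition comes once: the bond orders are of Wiberg's kind, in the IAO basis and the charges are IAO charges, at B3LYP-D3(BJ)/def2-SVP. By that yardstick C5-H5 has covered 49% of the way to its product bond order at the transition state, and C1-H5 has covered 38% of the way to its product bond order. For the nitrogen pair, N7-C5 has covered 59% of the way to its product bond order, and C1-N7 has covered 41% of the way to its product bond order. How do the four stand as a set? The calculation answers that on average the four forming and breaking bonds stand at 47% of their change in bond order. As to the place of the saddle point along the path, the blind forecast that the transition state would be central holds: the transition state is central.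

Next, what does it take to bring the two molecules into that shape? An energy needs a convention, stated once: barriers are counted from the separated molecules; unless something else is named they are given in electronic energy, in the gas phase, at ωB97M-V/def2-TZVP//B3LYP-D3(BJ)/def2-SVP. The split of the climb is available at the level of the geometry, where the 41.4 kcal/mol of electronic energy to distort partner A, the 24.8 kcal/mol of electronic energy to distort partner B and the electronic interaction energy of 1.4 kcal/mol between them add up to the barrier of 67.6 kcal/mol in electronic energy above the separated molecules at B3LYP-D3(BJ)/def2-SVP in the gas phase.

How does the exchange balance overall? Computed between the two sides, there is a reaction energy of 9.6 kcal/mol in electronic energy between the separate, relaxed molecules of the two sides at ωB97M-V/def2-TZVP//B3LYP-D3(BJ)/def2-SVP in the gas phase. At this level the exchange is more uphill than the forecaster's guess of close to neutral.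

What remains is the height of the climb itself. The saddle point stands at a barrier in electronic energy above the separated molecules at ωB97M-V/def2-TZVP//B3LYP-D3(BJ)/def2-SVP in the gas phase that comes to 73.7 kcal/mol. Against this number, the blind forecast of 52.0 kcal/mol for the barrier in electronic energy above the separated molecules at ωB97M-V/def2-TZVP//B3LYP-D3(BJ)/def2-SVP in the gas phase lies 21.7 kcal/mol under the calculated value.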